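`O=[c:5]1[o:3][n:4][c:1](-[c:2]2ccc(-c3ccccc3)s2)[o:6]1`

Let's start with the ring on the board. We have a five-membered ring of C5, O3, N4, C1 and O6. C5 carries a carbonyl oxygen outside the ring, and C1 carries a thiophene ring through C2, a thiophene carbon next to sulfur. The other carbon next to sulfur bears a phenyl group. N4 sits between C1 and O3, and O6 sits between C1 and C5. Here is the step as drawn: `O=[c:5]1[o:3][n:4][c:1](-[c:2]2ccc(-c3ccccc3)s2)[o:6]1>>O=[C:5]=[O:3].c1ccc(-c2cc[c:2]([N:4]=[C:1]=[O:6])s2)cc1`.

As drawn, from left to right, this step is a loss of carbon dioxide from a dioxazolone to an isocyanate (the Lossen type).

Reading across the arrow, C2-N4 forms, and C2-C1, N4-O3 and C5-O6 break. In the products, C2 is bonded to N4, and C5 and O3 are part of carbon dioxide. The saddle point and the minima on both sides are optimised at B3LYP-D3(BJ)/def2-SVP in the gas phase, and every other level is a single point on those geometries. How high is this saddle point above the reactant? What does that number come to at each of the other levels? And how far does each stand from the geometry's own level?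

Before we write anything down, a word on the convention: what follows is electronic energy at B3LYP-D3(BJ)/def2-SVP in the gas phase wherever nothing else is named, with each barrier counted from the reactant at its lowest located minimum.

At the top of the board we write a barrier of 40.3 kcal/mol in electronic energy above the reactant at its lowest located minimum at B3LYP-D3(BJ)/def2-SVP in the gas phase. Under it goes a barrier of 40.7 kcal/mol in electronic energy above the reactant at its lowest located minimum at B3LYP/def2-SVP//B3LYP-D3(BJ)/def2-SVP in the gas phase. The next line carries a barrier of 36.3 kcal/mol in electronic energy above the reactant at its lowest located minimum at B3LYP-D3(BJ)/def2-TZVP//B3LYP-D3(BJ)/def2-SVP in the gas phase. Then comes a barrier of 45.0 kcal/mol in electronic energy above the reactant at its lowest located minimum at PBE0-D3(BJ)/def2-TZVP//B3LYP-D3(BJ)/def2-SVP in the gas phase. The line after that holds a barrier of 46.0 kcal/mol in electronic energy above the reactant at its lowest located minimum at M06-2X/6-311+G(d,p)//B3LYP-D3(BJ)/def2-SVP in the gas phase. The column closes with a barrier of 44.1 kcal/mol in electronic energy above the reactant at its lowest located minimum at ωB97M-V/def2-TZVP//B3LYP-D3(BJ)/def2-SVP in the gas phase.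

Now the two sides of the arrow as separate molecules, with the lines in the same order. The top entry is a reaction energy of -38.9 kcal/mol in electronic energy between the separate, relaxed molecules of the two sides at B3LYP-D3(BJ)/def2-SVP in the gas phase. Under it stands a reaction energy of -42.4 kcal/mol in electronic energy between the separate, relaxed molecules of the two sides at B3LYP/def2-SVP//B3LYP-D3(BJ)/def2-SVP in the gas phase. The next line carries a reaction energy of -42.1 kcal/mol in electronic energy between the separate, relaxed molecules of the two sides at B3LYP-D3(BJ)/def2-TZVP//B3LYP-D3(BJ)/def2-SVP in the gas phase. Then comes a reaction energy of -34.2 kcal/mol in electronic energy between the separate, relaxed molecules of the two sides at PBE0-D3(BJ)/def2-TZVP//B3LYP-D3(BJ)/def2-SVP in the gas phase. The line after that holds a reaction energy of -39.4 kcal/mol in electronic energy between the separate, relaxed molecules of the two sides at M06-2X/6-311+G(d,p)//B3LYP-D3(BJ)/def2-SVP in the gas phase. The column closes with a reaction energy of -35.4 kcal/mol in electronic energy between the separate, relaxed molecules of the two sides at ωB97M-V/def2-TZVP//B3LYP-D3(BJ)/def2-SVP in the gas phase.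

We go back to the barriers and set each one against the geometry's own level, line by line. The dispersion term comes first: at B3LYP-D3(BJ)/def2-SVP, in electronic energy, the D3(BJ) dispersion term moves the barrier, counted from the reactant at its lowest located minimum, by 0.4 kcal/mol, which counts as about the same. For the next line on the board, in electronic energy in the gas phase, the change from B3LYP-D3(BJ)/def2-SVP to B3LYP-D3(BJ)/def2-TZVP//B3LYP-D3(BJ)/def2-SVP lowers the barrier, counted from the reactant at its lowest located minimum, by 4.0 kcal/mol. On the line below it, in electronic energy in the gas phase, the change from B3LYP-D3(BJ)/def2-SVP to PBE0-D3(BJ)/def2-TZVP//B3LYP-D3(BJ)/def2-SVP raises the barrier, counted from the reactant at its lowest located minimum, by 4.7 kcal/mol. Then, for the line after that, in electronic energy in the gas phase, the change from B3LYP-D3(BJ)/def2-SVP to M06-2X/6-311+G(d,p)//B3LYP-D3(BJ)/def2-SVP raises the barrier, counted from the reactant at its lowest located minimum, by 5.7 kcal/mol. And on the closing line of the column, in electronic energy in the gas phase, the change from B3LYP-D3(BJ)/def2-SVP to ωB97M-V/def2-TZVP//B3LYP-D3(BJ)/def2-SVP raises the barrier, counted from the reactant at its lowest located minimum, by 3.8 kcal/mol.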